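Read from left to right, the step is `CC(C)(c1ncco1)[C:9]#[CH:1].C[S:3][OH:5]>>CC(C)(c1ncco1)/[CH:9]=[CH:1]/[S@@:3](C)=[O:5]`. The alkyne `[CH:1]#[C:9]C(C)(C)c1ncco1` is terminal: C1 carries one hydrogen, and C9 is joined to a quaternary carbon that bears two methyl groups and a five-membered ring holding one nitrogen and one oxygen. In the sulfenic acid `C[S:3][OH:5]`, S3 bears a methyl group and O5, and O5 bears H5. In the product `C[S@@:3](=[O:5])/[CH:1]=[CH:9]/C(C)(C)c1ncco1`, S3 stands on C1, the former H5 stands on C9, and O5 has stayed on S3. The quaternary carbon is therefore the neighbour of the atom that takes up the hydrogen, and the methyl group travels with the sulfur that reaches the terminal carbon. Two bonds form, C9-H5 and C1-S3, and one breaks, O5-H5.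

As drawn, from left to right, this step is a syn addition of a sulfenic acid to an alkyne over five centres, giving the vinyl sulfoxide.

One saddle point joins these structures. How high does it lie, and how far does the number quoted for it move when the method applied to the same geometries is exchanged, or when a continuum surrounds the molecules?

The height needs a convention before it can be given at all. Here, energies are given in electronic energy at ωB97M-V/def2-TZVP//B3LYP-D3(BJ)/def2-SVP in the gas phase, unless something else is named, and a barrier is counted from the separated molecules. On that convention, the calculation finds a barrier in electronic energy above the separated molecules at ωB97M-V/def2-TZVP//B3LYP-D3(BJ)/def2-SVP in the gas phase that comes to 13.6 kcal/mol.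

That is one number for this saddle point, and the structures beneath it can carry others. What do further methods give on the same geometries? The barrier in electronic energy above the separated molecules in the gas phase, always with the saddle point and the minima on both sides as optimised at B3LYP-D3(BJ)/def2-SVP, comes to 8.0 kcal/mol at B3LYP-D3(BJ)/def2-SVP, 14.3 kcal/mol at B3LYP/6-31G(d), 14.4 kcal/mol at M06-2X/def2-TZVP, 12.5 kcal/mol at ωB97X-D/def2-SVP and 13.6 kcal/mol at ωB97M-V/def2-TZVP.

Each of these can also be placed against the method that produced the geometries, and three such comparisons are available. In the first, set against B3LYP-D3(BJ)/def2-SVP, B3LYP/6-31G(d)//B3LYP-D3(BJ)/def2-SVP raises the barrier, counted from the separated molecules, by 6.3 kcal/mol, both in electronic energy in the gas phase. In the second, set against B3LYP-D3(BJ)/def2-SVP, M06-2X/def2-TZVP//B3LYP-D3(BJ)/def2-SVP raises the barrier, counted from the separated molecules, by 6.4 kcal/mol, both in electronic energy in the gas phase. In the third, set against B3LYP-D3(BJ)/def2-SVP, ωB97X-D/def2-SVP//B3LYP-D3(BJ)/def2-SVP raises the barrier, counted from the separated molecules, by 4.5 kcal/mol, both in electronic energy in the gas phase.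

The surrounding medium remains as the last setting, with two continuum models for each of two solvents. For the first solvent, at B3LYP-D3(BJ)/def2-SVP, in electronic energy, a conductor-like polarizable continuum model of acetonitrile in place of the gas phase raises the barrier, counted from the separated molecules, by 2.8 kcal/mol. With the second model, at B3LYP-D3(BJ)/def2-SVP, in electronic energy, the SMD (solvation model based on density) continuum model of acetonitrile in place of the gas phase raises the barrier, counted from the separated molecules, by 2.4 kcal/mol. For the other solvent, at B3LYP-D3(BJ)/def2-SVP, in electronic energy, a conductor-like polarizable continuum model of toluene in place of the gas phase raises the barrier, counted from the separated molecules, by 1.6 kcal/mol. With its second model, at B3LYP-D3(BJ)/def2-SVP, in electronic energy, the SMD (solvation model based on density) continuum model of toluene in place of the gas phase raises the barrier, counted from the separated molecules, by 1.2 kcal/mol.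

Beyond the saddle point, the path runs on to the vinyl sulfoxide. The step has a -17.8 kcal/mol reaction energy in electronic energy between the minima at the two ends of the path at B3LYP-D3(BJ)/def2-SVP in the gas phase. The path shows a -26.1 kcal/mol reaction energy in electronic energy between the minima at the two ends of the path at ωB97M-V/def2-TZVP//B3LYP-D3(BJ)/def2-SVP in the gas phase.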